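Question: for the acetyl shift `C=[C:3]=[N:9][N:5](N)[C:6](C)=O>>C=[C:3](/[N:9]=[N:5]/N)[C:6](C)=O`, what would one forecast from the structures alone for the barrier, the two changing bond lengths and the position of the transition state, and what does the calculation give?

The forecaster could see the two drawn structures, the bonds that change, the level and the medium; it could see no energy, no length and no bond order. The reactant is `C=[C:3]=[N:9][N:5](N)[C:6](C)=O`. In it N5 carries an amino group and the acetyl carbon C6, and N5 is bonded to N9, which is double-bonded to C3; C3 is double-bonded in turn to a terminal methylene carbon. The product is `C=[C:3](/[N:9]=[N:5]/N)[C:6](C)=O`. Setting the two side by side, C6-N5 breaks and C6-C3 forms. C3-N9 drops to a single bond, and N9-N5 rises to a double bond. C3, N9, N5 and C6 are the reacting atoms, so they make a ring of four atoms at the saddle point.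

The forecaster reasoned that a migrating carbonyl carbon would spare the shift the demands of a purely pericyclic four-membered arrangement. It pictured an in-plane attack of C3 on C6, and it thought the lone pair on N5 would help to release the acetyl group. The forecaster argued that acyl groups should shift more easily than alkyl groups or hydrogen, so it expected a barrier of middling height. The forecaster thought that the small ring and the bending at N9 would add some cost. The forecaster judged that the product should lie below the reactant, and it expected the transition state to be central. It expected the forming bond to be the longer of the two at the saddle point, since it thought the breaking bond would be the shorter one in the reactant and since it thought that C3 would be a weak nucleophile.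

Now the geometry of the saddle point. The calculation gives 1.73 Å for C6-N5 and 2.12 Å for C6-C3 at the transition state. For what comes next, the charges are IAO charges and the bond orders are of Wiberg's kind, in the IAO basis, at B3LYP-D3(BJ)/def2-SVP on the data set's geometries. The calculation assigns a C6-N5 bond order of 0.60 at the transition state and a C6-C3 bond order of 0.34. The two other bonds of the ring show a C3-N9 bond order of 1.47 and an N9-N5 bond order of 1.38. On how far each has come: C6-N5 has made 48% of its change in bond order, and C6-C3 has made 34% of its change in bond order. For the pair, on average the two forming and breaking bonds stand at 41% of their change in bond order. The migrating carbon carries a charge of 0.38 e on C6, and its two partners carry a charge of -0.02 e on C3 and a charge of 0.03 e on N5.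

The question of height remains, and for it a convention is needed: the level is B3LYP-D3/TZVP in the gas phase and the energies are given in electronic energy, unless something else is named; a barrier is counted from the reactant as the data set optimised it on its own. The saddle point and the energies, at B3LYP-D3/TZVP, come from the RGD1 data set, which assigned the saddle point to this reaction with a trained classifier and reports no path followed from it at a DFT level; ours, on the data set's geometries, are the bond orders and charges, at B3LYP-D3(BJ)/def2-SVP. The data set lists this step in the opposite direction: the side told here as the reactant is the one that it lists as the product, and the barrier told here is counted from the data set's own energies of the saddle point and of that side. For the shift the calculation gives a 57.7 kcal/mol barrier in electronic energy at B3LYP-D3/TZVP in the gas phase (above the reactant as the data set optimised it on its own). Between the two sides it gives a reaction energy of -9.9 kcal/mol in electronic energy at B3LYP-D3/TZVP in the gas phase (between the molecules of the two sides, each as the data set optimised it on its own). For the back reaction it gives a reverse barrier of 67.5 kcal/mol in electronic energy at B3LYP-D3/TZVP in the gas phase (above the product as the data set optimised it on its own).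

The verdicts come item by item. On the breaking bond: the blind forecast of 1.80 Å for C6-N5 at the transition state came out 0.07 Å too long, which counts as a hit. On the forming bond: the forecast of 2.05 Å for C6-C3 came out 0.07 Å too short, which counts as a hit. On the position of the saddle point: the blind forecast that the transition state would be central holds: the transition state is central. On the barrier: the blind forecast of 27.0 kcal/mol for the barrier in electronic energy at B3LYP-D3/TZVP in the gas phase (above the reactant as the data set optimised it on its own) came out 30.7 kcal/mol too low.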